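The reactant `C[Si](C)(C)Cc1ccc(-[c:3]2[n:1][s:5][c:2](=O)[o:9]2)s1` carries a thiophene ring on C3 and an exocyclic carbonyl oxygen on C2, and the product side shows `C[Si](C)(C)Cc1ccc([C:3]#[N+:1][S-:5])s1` beside `O=[C:2]=[O:9]`.

The step drawn here, read from left to right, is a loss of carbon dioxide from a 1,3,4-oxathiazol-2-one to a nitrile sulfide.

The heterocycle of the reactant is a five-membered ring of two carbon atoms and one atom each of nitrogen, sulfur and oxygen. Within it, C3 is bonded to N1 and O9, N1 to S5, and both S5 and O9 to C2. The thiophene ring is joined to C3 through one of the two carbon atoms next to its own sulfur atom. The other such carbon bears a trimethylsilylmethyl group, a methylene unit linked to a silicon atom with three methyl groups. Neither C2 nor C3 carries a hydrogen atom.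

Two bonds break: C3-O9 and S5-C2. The five-membered ring is gone on the product side, and no bond there joins two atoms that are unbonded in the reactant. C2-O9 rises to a double bond, and C2 ends up with two doubly bonded oxygen atoms, O9 and the oxygen of the carbonyl group. In the nitrile sulfide, C3-N1 is a triple bond, and the only partners of C3 are N1 and the thiophene ring. N1 bears a formal positive charge. S5 is bonded to N1 alone, stands at the end of the chain and bears a formal negative charge.

Both levels are run on one set of geometries, from B3LYP-D3(BJ)/def2-SVP; all energies are electronic energies in the gas phase; reaction energies are differences between the separate, relaxed molecules of the two sides.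

This step's reaction energy reads 8.5 kcal/mol at B3LYP/def2-SVP and 13.4 kcal/mol at B3LYP-D3(BJ)/def2-SVP, a shift of +4.9 kcal/mol.

For this class (261 counted steps), the same change of level shifts the reaction energy by +4.8 kcal/mol in the median, by +4.5 kcal/mol to +5.3 kcal/mol in eight of ten; among those counted, this step lies inside that span.

For a further step of this class, the reaction energy at B3LYP-D3(BJ)/def2-SVP is estimated as the one at B3LYP/def2-SVP plus 4.8 kcal/mol; the margin is 0.5 kcal/mol, as far as that span reaches from the median; such a margin covers the move from one level to the other and says nothing of the error left at the second.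

Worked on this step, 8.5 kcal/mol plus 4.8 kcal/mol makes 13.3 kcal/mol, against 13.4 kcal/mol at B3LYP-D3(BJ)/def2-SVP; 0.1 kcal/mol apart, inside the margin.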